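The forecaster could see the structures and the bonds that change. It could see no energy, no distance and no charge. The step as drawn is `[CH:2]#[N+:4][NH-:1].C[C:3](C1CCCC1)=[CH2:9]>>C[C@:3]1(C2CCCC2)[CH:2]=[N:4][NH:1][CH2:9]1`. As drawn, from left to right, this step is a 1,3-dipolar cycloaddition of a nitrile imine to an alkene. Partner A is `[CH:2]#[N+:4][NH-:1]`, which bears N1, C2 and N4, and partner B is `[CH2:9]=[C:3](C)C1CCCC1`, which bears C3 and C9. In partner A, N4 stands between C2 and N1. In partner B, C3 bears a methyl group and a cyclopentyl group, and C9 is the methylene end. Two bonds form, C2-C3 and N1-C9, and a ring of five atoms closes.

What could be said from the drawing alone? The forecaster reasoned that trading two pi bonds for two sigma bonds would release much energy, and that the transition state should therefore sit early with both new bonds still long. It reasoned that the two alkyl groups on C3 would push C2 back and stretch C2-C3. The forecaster thought that these groups would also give C9 the larger occupied coefficient and pair it with N1. It expected the two effects to balance roughly, with C2-C3 slightly the longer of the forming bonds and N1-C9 slightly the shorter. The forecaster reasoned that the barrier of the parent nitrile imine with a simple alkene would serve as a base, and that the groups on C3 would add to it. It expected that counting from the complex of the two partners would add a little as well.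

Each of these claims needs its own test, and the plainest concerns distance. Where do the reacting atoms stand at the saddle point? The optimised structure has C2-C3 at 2.29 Å at the transition state. The forecast of 2.30 Å for C2-C3 proved 0.01 Å too long, which counts as a hit. The second forming bond needs the same test, and there the structure has N1-C9 at 2.40 Å. The forecast of 2.22 Å for N1-C9 proved 0.18 Å too short. The guess that C2-C3 would be the longer of the forming bonds did not hold. What is the yardstick for these distances? The finished ring has C2-C3 at 1.52 Å at the product end of the path and N1-C9 at 1.47 Å.

A distance alone leaves open how much bonding has developed, so bond orders have to be asked for next. Here by bond order is meant the Wiberg bond order in the IAO basis, by charge the IAO charge, at B3LYP-D3(BJ)/def2-SVP. The saddle point carries a bond order of 0.26 for C2-C3 at the transition state and a bond order of 0.24 for N1-C9. Among the bonds already present, it has a bond order of 2.11 for C2-N4, a bond order of 1.63 for C3-C9 and a bond order of 1.47 for N4-N1. How far along their change do the new bonds stand? C2-C3 stands at 27% of its change in bond order, and N1-C9 stands at 24% of its change in bond order. The two forming bonds have made 25% of their change in bond order on average, and the calculation has a synchronicity of 0.93 at the transition state. The blind forecast that the transition state would be early holds: this is an early transition state. Is there a stop anywhere along the way? Along the path the bonds change in one stage.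

Has charge passed from one partner to the other at the saddle point? The two carry a net charge of 0.01 e on partner A at the transition state and a net charge of -0.01 e on partner B at the transition state. Which pair of frontier orbitals lies closer? The gap from the HOMO of partner B to the LUMO of partner A at B3LYP-D3(BJ)/def2-SVP, 6.0 eV, is smaller than the gap from the HOMO of partner A to the LUMO of partner B at B3LYP-D3(BJ)/def2-SVP, 7.1 eV.

The energies remain, and before any of them can be trusted the convention must be fixed: unless something else is named, barriers are counted from the complex of the two partners and given in electronic energy, in the gas phase, at ωB97M-V/def2-TZVP//B3LYP-D3(BJ)/def2-SVP. What does it cost to bring each partner to its saddle-point shape? The electronic distortion energy of partner B at B3LYP-D3(BJ)/def2-SVP in the gas phase, 6.1 kcal/mol, is smaller than that of partner A, 12.7 kcal/mol. Against that cost stands an electronic interaction energy of -11.2 kcal/mol between the two distorted partners at the transition state at B3LYP-D3(BJ)/def2-SVP in the gas phase. What waits at the far end of the path? The calculation arrives at a -60.6 kcal/mol reaction energy between the minima at the two ends of the path, in electronic energy at ωB97M-V/def2-TZVP//B3LYP-D3(BJ)/def2-SVP in the gas phase. How high is the saddle point, and how much does the answer depend on the method? One set of structures, the saddle point and the minima on both sides as optimised at B3LYP-D3(BJ)/def2-SVP, gives a barrier in electronic energy above the complex of the two partners in the gas phase of 14.5 kcal/mol at B3LYP-D3(BJ)/def2-SVP, 13.8 kcal/mol at PBE0-D3(BJ)/def2-SVP, 14.5 kcal/mol at PBE0-D3(BJ)/def2-TZVP, 18.1 kcal/mol at ωB97X-D/def2-TZVP and 16.1 kcal/mol at ωB97M-V/def2-TZVP. The blind forecast of 13.0 kcal/mol for the barrier in electronic energy above the complex of the two partners at ωB97M-V/def2-TZVP//B3LYP-D3(BJ)/def2-SVP in the gas phase proved 3.1 kcal/mol too low.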